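Start with the ring in which the bonds change, and ask what has to be known about it: which atoms belong to it, and what do they do? The structures come first: `CC(=O)OC[C:6]#[C:7][CH2:4][O:5][S:8]c1ccccc1>>CC(=O)OC[C:6](=[C:7]=[CH2:4])[S@@:8](c1ccccc1)=[O:5]`. At the saddle point the reacting atoms form a ring of five atoms: C6, C7, C4, O5 and S8.

The step drawn here, read from left to right, is a [2,3]-sigmatropic rearrangement of a propargylic sulfenate to an allenyl sulfoxide.

In the reactant, C4 is a methylene carbon that carries O5, O5 is bonded to S8, and S8 carries the phenyl group. C6 and C7 share the triple bond, and C6 carries the acetoxymethyl group. On the right of the arrow, C6-S8 is a new bond and C4-O5 is lost. C7-C4 rises to a double bond, and so does O5-S8. C6-C7, triple on the left, is drawn double on the right.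

All of that can be read from the drawing. The height of the barrier cannot, and a barrier belongs to a level. The saddle point and the minima on both sides were optimised at B3LYP-D3(BJ)/def2-SVP, and each other level here is a single point on those geometries. How far does the barrier shift from one level to another, and in which direction?

One convention comes ahead of any energy: what follows is electronic energy at B3LYP-D3(BJ)/def2-SVP in the gas phase, with each barrier counted from the reactant at its lowest located minimum, wherever nothing else is named.

What does the first single-point level do to the barrier? With B3LYP-D3(BJ)/def2-SVP as the reference, M06-2X/6-311+G(d,p)//B3LYP-D3(BJ)/def2-SVP gives a barrier, counted from the reactant at its lowest located minimum, that is 6.3 kcal/mol higher, in electronic energy in the gas phase. And the next one? With B3LYP-D3(BJ)/def2-SVP as the reference, PBE0-D3(BJ)/def2-TZVP//B3LYP-D3(BJ)/def2-SVP gives a barrier, counted from the reactant at its lowest located minimum, that is 3.7 kcal/mol lower, in electronic energy in the gas phase. What of the remaining level? With B3LYP-D3(BJ)/def2-SVP as the reference, ωB97X-D/def2-SVP//B3LYP-D3(BJ)/def2-SVP gives a barrier, counted from the reactant at its lowest located minimum, that is 6.4 kcal/mol higher, in electronic energy in the gas phase.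

Shifts alone leave the sceptic asking for the barriers themselves. Taken in the same order of levels, the barrier in electronic energy above the reactant at its lowest located minimum in the gas phase, always with the saddle point and the minima on both sides as optimised at B3LYP-D3(BJ)/def2-SVP, comes to 18.3 kcal/mol at B3LYP-D3(BJ)/def2-SVP, 24.6 kcal/mol at M06-2X/6-311+G(d,p), 14.6 kcal/mol at PBE0-D3(BJ)/def2-TZVP and 24.7 kcal/mol at ωB97X-D/def2-SVP.

A second question remains, on the two ends of the path: which sign does the reaction energy carry at each level? The geometry's own level opens the list with a 2.3 kcal/mol reaction energy between the reactant and the product, each at its lowest located minimum, in electronic energy at B3LYP-D3(BJ)/def2-SVP in the gas phase. Next stands a 4.1 kcal/mol reaction energy between the reactant and the product, each at its lowest located minimum, in electronic energy at M06-2X/6-311+G(d,p)//B3LYP-D3(BJ)/def2-SVP in the gas phase. The third entry is a -9.4 kcal/mol reaction energy between the reactant and the product, each at its lowest located minimum, in electronic energy at PBE0-D3(BJ)/def2-TZVP//B3LYP-D3(BJ)/def2-SVP in the gas phase. The list closes with a 3.8 kcal/mol reaction energy between the reactant and the product, each at its lowest located minimum, in electronic energy at ωB97X-D/def2-SVP//B3LYP-D3(BJ)/def2-SVP in the gas phase. Outside that comparison, ωB97M-V/def2-TZVP, which benchmarks usually find more accurate, gives this step a barrier of 20.4 kcal/mol and a reaction energy of -5.8 kcal/mol on the same geometries. In electronic energy the step is therefore downhill, not uphill.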